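Notes for later, the step as drawn: `C1C[NH+:2](CC1)[C@](OCC(F)(F)F)([O-:8])c1[nH]c2c(c1Sc1cc(Cl)c(cc1)Cl)cccc2C.[O:3]=[c:1]1[nH:6]cccc1>>c1(c(Sc2cc(c(Cl)cc2)Cl)c2c(c(ccc2)C)[nH]1)[C@]([N:2]1CCCC1)([OH:8])OCC(F)(F)F.[n:6]1cccc[c:1]1[OH:3]`.

The forecaster thought at once of two protons moving through a ring, with the pyridone bridging O8 and N2. The drawing shows a proton relay through 2-pyridone which converts a zwitterionic tetrahedral adduct into the neutral one. In the substrate, O8 bears the formal negative charge and N2, which holds H2, the formal positive charge. The pyridone holds H6 on N6 and has O3 on C1. Two bonds form, O8-H6 and H2-O3. Two bonds break, N2-H2 and N6-H6.

The forecaster reasoned that the separated charges on O8 and N2 would be very costly in the gas phase. It expected the neutralisation of charge to make the step strongly downhill, even with the hydroxypyridine as a product, which it mistook for the less favourable tautomer (in the gas phase, the free hydroxypyridine is slightly more stable than the pyridone). It also expected a very shallow minimum for the reactants. The forecaster thought the main cost would be tightening the ring closed by the two partners, with some bending at the tetrahedral carbon. Free energy corrections might trim the barrier further.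

For the lengths, the transfer should be concerted but asynchronous. The forecaster reasoned that H6 would move first because the alkoxide oxygen O8 would pull hard on the acidic pyridone hydrogen. This should leave a pyridonate-like oxygen at O3, and that oxygen should then draw H2 from N2. The forecaster expected the strong driving force to keep the transition state for H2 early. It expected H2 to sit closer to N2 than to O3, with N2-H2 stretched beyond a normal ammonium bond.

OrbMol v2 (a neural network potential) gave energies and structures. Barriers count from the minimum on the reactant side, in gas-phase free energy (1 atm, 298 K, Grimme's treatment of low modes); in that minimum the molecules lie together as one complex.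

The calculation puts this step at a barrier of 1.4 kcal/mol. The blind guess of 3.0 kcal/mol for the barrier lay 1.6 kcal/mol too high. The barrier is counted from one arrangement and conformer of the partners, and a lower one is not ruled out.

The proton H6 comes next. Its bond to the pyridone nitrogen stands at N6-H6 at 1.05 Å in the path's first minimum, against N6-H6 at 1.34 Å in the transition structure. On the receiving side, the computed structure has O8-H6 of length 1.15 Å at the saddle, and the computed counterpart is O8-H6 at 1.00 Å at the product end.

GFN2-xTB yielded the bond orders, of Wiberg's kind. For H6, the saddle point carries an O8-H6 bond order of 0.49 at the saddle point and an N6-H6 bond order of 0.37. In the pyridone, the computed value is an O3-C1 bond order of 1.36. For H2, the saddle point carries an N2-H2 bond order of 0.68 and an H2-O3 bond order of 0.21.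

Now the lengths around H2. On the nitrogen side, the computation shows N2-H2 of length 1.05 Å at the path's start, against N2-H2 at 1.11 Å in the transition structure. The forecast of 1.20 Å for N2-H2 ended up 0.09 Å too long. N6-H6 in the transition state, 1.34 Å, is longer than N2-H2, 1.11 Å.

The oxygen side remains, with H2-O3 given as H2-O3 at 1.00 Å at the path's end, against H2-O3 at 1.47 Å in the transition structure. The forecast of 1.35 Å for H2-O3 was 0.12 Å too short. The potential stands in for ωB97M-V with def2-TZVPD. A fit to DFT on related steps lowered the energy of the saddle point by three tenths of a kcal/mol.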